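The alkene `[CH2:1]=[C:3](C)C` carries two methyl groups on C3, while its other end, C1, is an unsubstituted methylene carbon. In the hydrazine `C[N:6]([CH3:9])N` the nitrogen N6 bears two methyl groups, one of them C9, and an amino group. The product `[CH3:9][CH2:1][C:3](C)(C)[N:6](C)N` is one molecule, and setting it beside the reactants shows what has to change. C9-C1 forms, N6-C3 forms, and C9-N6 breaks. The double bond C3-C1 drops to a single bond. The four reacting atoms C1, C3, N6 and C9 make up a ring of four atoms at the transition state, and no hydrogen changes its place between the two sides.

From the structures alone, the forecaster reasoned that a four-centre exchange between a single bond and a double bond should be a costly kind of step. It thought that a methyl group would be an unwilling migrating group, since it has no lone pair and no double bond to support a bridging position. The barrier was therefore expected to stand above that of an ordinary polar addition. The forecaster argued that the two methyl groups on C3 should let this carbon carry positive character, and that N6 with its lone pair and neighbouring amino group should bond readily to such a carbon. The transfer of the methyl group was pictured as a substitution at a saturated carbon with the alkene as a weak nucleophile, which should develop to a smaller extent. The forecaster concluded that the bond to nitrogen would be the more developed of the two new bonds at the saddle point. It expected that new bond to be somewhat stretched by the two methyl groups on C3, and it expected the new carbon-carbon bond to be the longer of the two.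

What does the geometry of the saddle point look like? The calculation gives C9-C1 at 2.52 Å and N6-C3 at 1.60 Å and C9-N6 at 2.01 Å at the transition state. On the carbon-carbon distance: the forecast of 2.25 Å for C9-C1 came out 0.27 Å too short. On the nitrogen-carbon distance: the forecast of 2.05 Å for N6-C3 came out 0.45 Å too long.

How far has each bond changed in this one picture? For that question, the bond orders are of Wiberg's kind, in the IAO basis and the charges are IAO charges, at B3LYP-D3(BJ)/def2-SVP on the data set's geometries. The calculation finds that N6-C3 stands at 82% of its change in bond order at the transition state, and C9-C1 stands at 43% of its change in bond order. On these two new bonds: the blind forecast that N6-C3 would be further along than C9-C1 at the transition state holds: at the transition state, C9-C1 is less advanced than N6-C3. For the breaking bond, C9-N6 stands at 54% of its change in bond order at the transition state. The former double bond appears as C3-C1 with a bond order of 1.11. Where does the charge sit in the four-membered ring? The calculation gives 0.14 e on C3 and -0.55 e on C1. Over the whole set of changes, on average the three forming and breaking bonds stand at 60% of their change in bond order, and this is a central transition state.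

The energies come next, and for them the level is B3LYP-D3/TZVP in the gas phase and the energies are given in electronic energy, unless something else is named; a barrier is counted from the separate reactants, each as the data set optimised it on its own. The saddle point and the energies, at B3LYP-D3/TZVP, come from the RGD1 data set, which assigned the saddle point to this reaction with a trained classifier and reports no path followed from it at a DFT level; ours, on the data set's geometries, are the bond orders and charges, at B3LYP-D3(BJ)/def2-SVP. The calculation gives a 79.9 kcal/mol barrier in electronic energy at B3LYP-D3/TZVP in the gas phase (above the separate reactants, each as the data set optimised it on its own). On this height: the blind forecast of 62.0 kcal/mol for the barrier in electronic energy at B3LYP-D3/TZVP in the gas phase (above the separate reactants, each as the data set optimised it on its own) came out 17.9 kcal/mol too low. How do the two sides compare? The calculation gives a reaction energy in electronic energy at B3LYP-D3/TZVP in the gas phase (between the molecules of the two sides, each as the data set optimised it on its own) that comes to -18.1 kcal/mol. For the back reaction the calculation gives a 98.0 kcal/mol reverse barrier in electronic energy at B3LYP-D3/TZVP in the gas phase (above the product as the data set optimised it on its own).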